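Notes to self on `[CH2:2]=[CH:5][CH2:7][O:1][C:4](=[CH2:6])SC` going to `[CH2:7]=[CH:5][CH2:2][CH2:6][C:4](=[O:1])SC`. Start with the drawing. C4 carries three things: the methylthio group, O1, and a double bond to the methylene end C6. O1 in turn is bonded to C7, a methylene, and C7 leads on to C5, a methine, with a double bond from C5 to the methylene end C2. Read along the chain C6, C4, O1, C7, C5, C2, and the methylthio group on C4 is the one group there apart from hydrogen.

The labelled change is `CS[C:4]([O:1][CH2:7][CH:5]=[CH2:2])=[CH2:6]>>CS[C:4](=[O:1])[CH2:6][CH2:2][CH:5]=[CH2:7]`. C6-C2 forms and O1-C7 breaks. C4-O1 rises to a double bond and C7-C5 rises to a double bond, while C6-C4 drops to a single bond and C5-C2 drops to a single bond.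

Both paths make and break exactly these bonds, from the same reactant to the same product. What separates them is the shape of the transition state, where the reacting atoms form a ring of six atoms: a boat on one path, a chair on the other.

The forecaster reasoned that no tether and no ring constraint would force a boat here. The forecaster pictured the methylthio group pointing outward in both geometries, and it argued that this group would change the preference between them only slightly. The forecaster expected that the chair would have the lower barrier. The forecaster reasoned that the gap would arise from torsion and from the eclipsing of C2 with C6 in the boat.

The level is ωB97M-V/def2-TZVP//B3LYP-D3(BJ)/def2-SVP in the gas phase and the energies are given in electronic energy, unless something else is named; a barrier is counted from the reactant at its lowest located minimum. Now the barriers of the two shapes: the blind forecast that the chair path would have the lower barrier holds: the barrier in electronic energy above the reactant at its lowest located minimum at ωB97M-V/def2-TZVP//B3LYP-D3(BJ)/def2-SVP in the gas phase on the boat path, 29.9 kcal/mol, is higher than that on the chair path, 25.7 kcal/mol. The blind forecast of 3.0 kcal/mol for the gap by which the chair path would lie below the other, both barriers taken in electronic energy above the reactant at its lowest located minimum at ωB97M-V/def2-TZVP//B3LYP-D3(BJ)/def2-SVP in the gas phase, came out 1.2 kcal/mol too small, which counts as a hit.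

Set side by side, the barrier in electronic energy above the reactant at its lowest located minimum at ωB97M-V/def2-TZVP//B3LYP-D3(BJ)/def2-SVP in the gas phase of the chair path lies 4.2 kcal/mol below that of the boat path. With these two barriers in hand, the chair path is favoured over the boat path, of the paths computed. There is a second pair of barriers to note: the barrier in electronic energy above the reactant at its lowest located minimum at B3LYP-D3(BJ)/def2-SVP in the gas phase on the boat path, 22.9 kcal/mol, is higher than that on the chair path, 19.5 kcal/mol.

Next, the product side, the thioester `C=CCCC(=O)SC`: the reaction energy in electronic energy between the separate, relaxed molecules of the two sides at ωB97M-V/def2-TZVP//B3LYP-D3(BJ)/def2-SVP in the gas phase on the boat path, -29.9 kcal/mol, and that on the chair path, -29.9 kcal/mol, are about the same.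

What remains is to go through the two transition states bond by bond. The charges are IAO charges and the bond orders are of Wiberg's kind, in the IAO basis, at B3LYP-D3(BJ)/def2-SVP. Where each saddle point lies along its path comes next: the transition state is early in both paths. Now take the bond being made and the bond being lost, C6-C2 and O1-C7. At the boat transition state, C6-C2 is less advanced than O1-C7, and O1-C7 is further along than C6-C2 at the chair transition state. Putting the two saddle points next to each other, the two paths are about the same in the share of its change in bond order that C6-C2 has made, the share of its change in bond order that O1-C7 has made, the charge on C6, the charge on O1, the charge on C7 and the charge on C2, all at the transition state.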